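`[BH3-:8][NH3+:6].N#Cc1cccc([C:7](C(F)F)=[O:1])c1>>[BH2:8][NH2:6].N#Cc1cccc([C@H:7](C(F)F)[OH:1])c1`

`[BH3-:8][NH3+:6].FC(F)[C:7](c1ccccc1Cl)=[O:1]>>[BH2:8][NH2:6].FC(F)[C@H:7](c1ccccc1Cl)[OH:1]`

The pair shown is made of two reactions of a single class: from left to right as drawn, a transfer of two hydrogens from an amine borane to a carbonyl group each time.

The single change between the two structures is the aryl group on C7: the 3-cyanophenyl member carries a benzene ring with a cyano group, the 2-chlorophenyl member a benzene ring with a chlorine atom. On the left-hand side of each reaction stand two molecules: the amine borane, drawn with a negative formal charge on B8 and a positive one on N6, and a ketone whose carbonyl carbon C7 bears O1, a difluoromethyl group and the aryl group. On the right-hand side stand an uncharged molecule in which B8 and N6 each carry two hydrogens, and a secondary alcohol. The bond changes are the same in both members. The right-hand side has H6-O1 and H8-C7, which the left-hand side lacks; H6-N6 and B8-H8 are gone; and C7-O1 drops to a single bond. The aryl group sits directly on C7, an atom whose bonds change, on both sides of each reaction. Within that group, the chlorine stands on the ring carbon adjacent to the one bonded to C7, and the cyano group stands on a ring carbon separated from that one by a single ring carbon. Each of these two substituents thus lies off the atoms whose bonds change, on both sides.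

The same structures, those optimised at B3LYP-D3(BJ)/def2-SVP, are used at both levels; lower means more negative or less positive, and a lower member is named only where the two differ by more than 1.0 kcal/mol; either member's reaction energy is a difference between the separate, relaxed molecules of the two sides: right-hand side less left-hand side; only the level changes; the reaction energies stay electronic and in the gas phase.

For the reaction energy at B3LYP-D3(BJ)/def2-SVP the calculation returns -23.9 kcal/mol for the 3-cyanophenyl member and -27.6 kcal/mol for the 2-chlorophenyl member; the difference comes to 3.7 kcal/mol, and the lower value belongs to the 2-chlorophenyl member.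

The 3-cyanophenyl member has a reaction energy of -24.4 kcal/mol at B3LYP-D3(BJ)/def2-TZVP, the 2-chlorophenyl member one of -27.9 kcal/mol, so that the 2-chlorophenyl member lies 3.5 kcal/mol lower.

The difference, the 2-chlorophenyl member's reaction energy less the 3-cyanophenyl member's, is what a formal exchange would cost or give: the 2-chlorophenyl member's reaction forwards together with the 3-cyanophenyl member's backwards.

From B3LYP-D3(BJ)/def2-SVP to B3LYP-D3(BJ)/def2-TZVP, -0.5 kcal/mol is the shift of the 3-cyanophenyl member's reaction energy and -0.3 kcal/mol that of the 2-chlorophenyl member's; the difference was -3.7 kcal/mol and becomes -3.5 kcal/mol: a change of 0.2 kcal/mol.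

In this class, where 271 pairs of 249 reactions are counted, this change of level shifts a reaction energy by 0.5 kcal/mol and the difference within a pair by 0.4 kcal/mol, median sizes; in eight pairs out of ten the difference changes by at most 1.0 kcal/mol; a lower member is named at B3LYP-D3(BJ)/def2-SVP in 198 pairs; at B3LYP-D3(BJ)/def2-TZVP that member stays lower in 187, gives way in none, and the call is too close in 11; that count includes this pair.

For one more pair from the class, take the difference as it stands at B3LYP-D3(BJ)/def2-SVP and use that value at B3LYP-D3(BJ)/def2-TZVP: eight pairs out of ten stay within 1.0 kcal/mol; in 187 of the 198 ranked pairs the lower member stays the same; one reaction energy alone shifts by 0.5 kcal/mol in the median, more than the 0.4 kcal/mol of a difference but short of double; agreement between the two settings is counted; the accuracy of either level is a separate matter.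

Carried over unchanged, this pair's difference would be off by 0.2 kcal/mol, within the 1.0 kcal/mol allowed; the 2-chlorophenyl member stays the lower member, at B3LYP-D3(BJ)/def2-SVP and at B3LYP-D3(BJ)/def2-TZVP.

How often such an estimate holds was counted on some computed cases of the class; for further cases it may hold less often.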